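`C[C@@H:8]1[CH:2]=[C:7](c2ccccn2)[CH2:3][C:6]1=[O:9]`

The bonds to account for are C8-C6 and C3-C6, both at the carbonyl carbon C6, in the reaction `C[C@@H:8]1[CH:2]=[C:7](c2ccccn2)[CH2:3][C:6]1=[O:9]>>C/[CH:8]=[CH:2]\[C:7](c1ccccn1)=[CH2:3].[C-:6]#[O+:9]`.

The step drawn here, read from left to right, is a cheletropic loss of carbon monoxide from a cyclic ketone to a diene.

What is the molecule on the left? It is a five-membered cyclic ketone with one carbon-carbon double bond in the ring. Its carbonyl carbon C6 carries O9 and is bonded to C8 and C3. C8 bears a methyl group and one hydrogen and is a stereocentre as drawn, while C3 is a methylene group. The ring double bond is C2-C7: C2 bears one hydrogen, and C7 bears the pyridyl group, joined through the ring carbon next to the ring nitrogen.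

What stands on the right? There are two separate molecules: carbon monoxide, made up of C6 and O9, and an open-chain diene whose chain runs C3, C7, C2, C8. C3 is its methylene end, and C8 carries the methyl group and one hydrogen and is no stereocentre.

Which bonds change? C8-C6 breaks and C3-C6 breaks, and no bond joins two atoms that were apart in the ketone. C8-C2 rises to a double bond, drawn with the methyl group and C7 cis. C7-C3 rises to a double bond, and C2-C7 drops to a single bond. C6-O9, double in the ketone, is drawn triple in carbon monoxide, with a formal negative charge on C6 and a formal positive charge on O9.

Electronic energies in the gas phase are used throughout; a reaction energy is the difference between the separate, relaxed molecules of the two sides; only the level of the energy changes: the geometries are those of B3LYP-D3(BJ)/def2-SVP.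

For this step the calculation gives a reaction energy of 34.0 kcal/mol at B3LYP-D3(BJ)/def2-SVP and of 27.4 kcal/mol at B3LYP-D3(BJ)/def2-TZVP; that is a shift of -6.6 kcal/mol.

For this class (454 counted steps), the shift has a median of -6.3 kcal/mol, eight of ten from -6.9 kcal/mol to -5.6 kcal/mol; this step is among those counted and lies inside that span.

Given a further step of the class, take 6.3 kcal/mol off its reaction energy at B3LYP-D3(BJ)/def2-SVP to estimate the one at B3LYP-D3(BJ)/def2-TZVP, usually to within 0.7 kcal/mol, as far as that span reaches from the median; the margin is on the shift between the two levels alone, not on how accurate either level is.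

For this step the rule yields 34.0 kcal/mol less 6.3 kcal/mol, that is 27.7 kcal/mol; the value computed at B3LYP-D3(BJ)/def2-TZVP is 27.4 kcal/mol, 0.3 kcal/mol away, inside the margin.

How often such an estimate holds was counted on some computed cases of the class; for further cases it may hold less often.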